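`N#C[C:8](C#N)=[CH:7][CH2:5][N:9]=[N+:1]=[N-:4]>>N#C[C:8](C#N)([CH:7]=[CH2:5])[N:4]=[N+:1]=[N-:9]`

`CC[C:8](CC)=[CH:7][CH2:5][N:9]=[N+:1]=[N-:4]>>CC[C:8](CC)([CH:7]=[CH2:5])[N:4]=[N+:1]=[N-:9]`

Read from left to right, both reactions drawn here are of one class: each is a [3,3]-sigmatropic shift of an allylic azide (Winstein rearrangement).

The single change between the two structures lies on C8: the cyano member carries two cyano groups there, and the ethyl member carries two ethyl groups. Each reactant is an open-chain allylic azide. Its three nitrogen atoms stand in a row, N9, N1 and N4, attached through N9 to the methylene carbon C5, with N1 in the middle and N4 at the free end. C5 is bonded to C7, a carbon bearing one hydrogen, and C7 is joined by a double bond to C8. In both members the new bond N4-C8 forms and the bond N9-C5 breaks. Within the carbon chain, C7-C8 drops to a single bond and C5-C7 rises to a double bond. The changed groups sit directly on C8, an atom that gains a bond in this step, and next to C7. Each product is again an allylic azide, now attached through N4 to C8, with N1 in the middle and N9 at the free end. Its C8 bears the azide, a vinyl group made of C7 and C5, and the two cyano or two ethyl groups.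

The zero of both barriers is the reactant at its lowest located minimum; the barriers are given at B3LYP-D3(BJ)/def2-SVP, in the gas phase, all of them; the geometries come from B3LYP-D3(BJ)/def2-SVP for both kinds of energy, the harmonic frequencies from the same level; gaps of 1.0 kcal/mol or less are left uncalled; a free energy here means 298.15 K and an ideal gas at 1 atm for every molecule.

In electronic energy the calculation gives 32.3 kcal/mol for the cyano member and 23.0 kcal/mol for the ethyl member; between the two lies a gap of 9.3 kcal/mol, the ethyl member being the lower.

The cyano member comes to a barrier of 32.3 kcal/mol in free energy, the ethyl member to one of 23.8 kcal/mol; the gap is 8.5 kcal/mol, and the lower barrier is the ethyl member's.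

From electronic energy to free energy the cyano member's barrier moves by 0.0 kcal/mol and the ethyl member's by +0.8 kcal/mol; the gap, the ethyl member's barrier less the cyano member's, goes from -9.3 kcal/mol to -8.5 kcal/mol: a move of 0.8 kcal/mol.

Over 106 counted pairs, made of 82 reactions of this class, a gap moves by 0.3 kcal/mol in the median where a barrier moves by 0.1 kcal/mol (sizes alone), and by 0.6 kcal/mol or less in eight pairs of ten; among the 92 pairs with a called gap in electronic energy the order is the same in free energy for 87, the other way round for none and too close to call for 5; the count takes in this pair too.

Where a further pair of the class comes in, the gap in electronic energy stands for the gap in free energy, give or take 0.6 kcal/mol in eight cases of ten; a single barrier moves no further here than a gap: 0.1 kcal/mol in the median against 0.3 kcal/mol; none of these numbers says how accurate the harmonic treatment is.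

Worked on this pair: a move of 0.8 kcal/mol, beyond the allowance of 0.6 kcal/mol; and the order stands: the lower barrier is the ethyl member's in electronic energy and in free energy.

How often such an estimate holds was counted on some computed cases of the class; for further cases it may hold less often.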